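I start with the drawing: `Fc1cc(F)cc([C:4]2=[C:2](Cl)[C@@H:7]3CC[C@H:6]2[C:3]3=[O:8])c1>>[O+:8]#[C-:3].Fc1cc(F)cc([C:4]2=[CH:6]CC[CH:7]=[C:2]2Cl)c1`. C3 is a carbonyl carbon, double-bonded to O8, and it bridges C7 and C6. C7 carries a hydrogen and is bonded to C2, which bears the chlorine. C6 carries a hydrogen and is bonded to C4, which bears the difluorophenyl ring. C2 and C4 share a double bond. A chain of two methylene groups links C6 and C7 on the other side.

As drawn, from left to right, this step is a cheletropic loss of carbon monoxide from a cyclic ketone to a diene.

Now I count the changes. C7-C3 breaks and C6-C3 breaks. O8 stays on C3, C3-O8 rises from a double to a triple bond, and that pair departs. The diene ring left behind has six members. In that ring, C7-C2 rises to a double bond, C4-C6 rises to a double bond, and C2-C4 drops to a single bond.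

What are the two breaking bonds like at the start? The optimised reactant has a C7-C3 distance of 1.55 Å at the reactant end of the path and a C6-C3 distance of 1.54 Å. Next I look at the saddle point, which has a single imaginary frequency of 495i cm-1. Its two breaking bonds measure 2.16 Å for C7-C3 and 2.05 Å for C6-C3 at the transition state.

I need a measure of bonding now. The bond orders are of Wiberg's kind, in the IAO basis and the charges are IAO charges, at B3LYP-D3(BJ)/def2-SVP. What is left of the two breaking bonds? The calculation finds a bond order of 0.36 for C7-C3 at the transition state and a bond order of 0.42 for C6-C3. How far has each come? Here C7-C3 stands at 61% of its change in bond order, and C6-C3 stands at 54% of its change in bond order. On average the two breaking bonds stand at 57% of their change in bond order. So where does this point lie between the two ends? The transition state is central, and the path has a single stage.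

What about the ring bonds? I read a bond order of 1.39 for C7-C2 at the transition state, a bond order of 1.33 for C4-C6 and a bond order of 1.33 for C2-C4. And the departing carbonyl? It has a bond order of 2.24 for C3-O8. What happens to the charge on its carbon? The optimised structures have C3 with a charge of 0.40 e at the reactant end of the path and C3 with a charge of 0.19 e at the transition state.

Now I turn to the height of the step. The level is PBE0-D3(BJ)/def2-TZVP//B3LYP-D3(BJ)/def2-SVP in the gas phase, the energies are given in electronic energy and a barrier is counted from the minimum at the reactant end of the path, unless something else is named. As for the barrier, on the geometries optimised at B3LYP-D3(BJ)/def2-SVP, the saddle point's and those of the minima on both sides, the barrier in electronic energy above the minimum at the reactant end of the path in the gas phase comes to 36.5 kcal/mol at B3LYP-D3(BJ)/def2-SVP, 35.6 kcal/mol at B3LYP/6-31G(d), 36.0 kcal/mol at M06-2X/6-311+G(d,p), 38.6 kcal/mol at ωB97M-V/def2-TZVP and 40.5 kcal/mol at PBE0-D3(BJ)/def2-TZVP.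

Where does the step end? It closes with a reaction energy of 18.1 kcal/mol at PBE0-D3(BJ)/def2-TZVP//B3LYP-D3(BJ)/def2-SVP in the gas phase, in electronic energy, between the minima at the two ends of the path. This step's reaction energy is better taken from ωB97M-V/def2-TZVP, which on the same geometries gives +7.7 kcal/mol.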